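Here is the reaction, `O=c1o[cH:4][cH:7][cH:5][cH:3]1.COC(=O)[C:6](F)=[CH2:9]>>COC(=O)[C@@:6]1(F)[C@H:3]2C(=O)O[C@H:4]([CH:7]=[CH:5]2)[CH2:9]1`: start with the groups on and next to its reacting atoms. The step drawn here, read from left to right, is a Diels-Alder reaction of a 2-pyrone with an alkene. What is the molecule on the left of the arrow? You are looking at a six-membered cyclic ester, its ring made of one oxygen, one carbonyl carbon and four carbons that carry one hydrogen each. Its reacting atoms are C3 and C4, the two ends of that run of four carbons. C3 stands right beside the ring carbonyl carbon, and C4 stands right beside the ring oxygen. And the other molecule? It is a methyl ester with a terminal double bond between C6 and C9. Fluorine and the ester group both sit on C6, and C9 is a methylene end with two hydrogens. Which bonds are new on the right of the arrow? Two bonds form, C3-C6 and C4-C9. Which are gone? You will find no link between two atoms broken; C3-C5, C7-C4 and C6-C9 each drop to a single bond, and C5-C7 rises to a double bond. The single molecule on the product side is a bicyclic ester, with C6 and C9 as a new two-carbon bridge between C3 and C4. Its drawing fixes the configuration at C3, C4 and C6. The geometries, the harmonic frequencies and the energies all come from one level, B3LYP-D3(BJ)/def2-SVP in the gas phase; the two reaction energies told here are taken between the separate, relaxed molecules of the two sides, as the product side's energy less the reactant side's; throughout this class two molecules become one. This step's reaction energy: -25.1 kcal/mol in electronic energy, -21.1 kcal/mol with zero-point energy; the correction is +4.0 kcal/mol. Every vibration keeps some energy even at absolute zero, its zero-point energy; where two molecules join, part of their translation and rotation turns into new vibrations, which add to the product side's zero-point energy. Whatever the class, over 22,029 computed steps in which two molecules become one, the largest with 28 non-hydrogen atoms, +4.5 kcal/mol is the median correction, and from +3.4 kcal/mol to +5.6 kcal/mol lie four in five; without a class to go by, the estimate is the electronic reaction energy plus 4.5 kcal/mol, give or take 1.1 kcal/mol. That margin comes from the classes counted, most of them cycloadditions, and holds less often outside them. Among 317 counted steps of this class the median correction is +4.5 kcal/mol; +4.1 kcal/mol to +4.9 kcal/mol holds four in five; this step's own correction lies under that range. For a further step of the class: add 4.5 kcal/mol to its electronic reaction energy to obtain the one with zero-point energy; margin 0.4 kcal/mol, that range's farthest reach from its median; what the margin covers is the correction's spread, not the error of a reaction energy. This step by the coarser rule: -20.6 kcal/mol, against -21.1 kcal/mol from the calculation, a gap of 0.5 kcal/mol, inside that rule's margin of 1.1 kcal/mol. The class's rule yields -25.1 kcal/mol plus 4.5 kcal/mol, that is -20.6 kcal/mol, and leaves 0.5 kcal/mol to the computed -21.1 kcal/mol: outside the class's margin of 0.4 kcal/mol; on this step neither rule is the closer.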